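In `Br[C:2]#[N+:4][O-:8].C[C:5](C)=[N:1]CC#N>>C[C:5]1(C)[O:8][N:4]=[C:2](Br)[N:1]1CC#N`, the bonds to be made are C2-N1 and O8-C5, and the bonds to be reduced in order are C2-N4 and N1-C5. The step drawn here, read from left to right, is a 1,3-dipolar cycloaddition of a nitrile oxide to an imine. The nitrile oxide is a short chain: a bromine atom on C2, a triple bond from C2 to N4, and a single bond from N4 to O8. As drawn, N4 carries a formal positive charge and O8 a formal negative charge. The two termini of this chain, C2 and O8, are the atoms that take up new partners; N4 stands between them and acquires none. The imine has its double bond between N1 and C5. C5 bears two methyl groups and carries no hydrogen. N1 bears a methylene group, and that methylene group carries the cyano group. The bromine atom, the two methyl groups and the cyanomethyl chain lie outside the reacting atoms, and each keeps its attachment throughout. C2-N1 forms, joining the brominated carbon to the imine nitrogen. O8-C5 forms, joining the oxygen to the carbon with the two methyl groups. N1-C5 drops to a single bond. C2-N4, triple in the nitrile oxide, is a double bond in the product. N4 and O8 are joined by a single bond as drawn on each side of the arrow. At the saddle point, C2, N4, O8, C5 and N1 form a ring of five atoms. The product is a neutral five-membered ring: C2 now bears the bromine atom, N1 and a double bond to N4, N1 bears the cyanomethyl chain, and C5 bears O8, N1 and the two methyl groups. Gas phase, electronic energies, barriers from the separated molecules; the geometries come from B3LYP-D3(BJ)/def2-SVP. This step's barrier is 12.4 kcal/mol at B3LYP/def2-SVP and 3.8 kcal/mol at B3LYP-D3(BJ)/def2-SVP: it moves by -8.6 kcal/mol. The class's own record, 57 steps computed alike: a median move of -7.9 kcal/mol, eight of ten from -9.2 kcal/mol to -5.7 kcal/mol: this step lies inside that span. For a next step of this class computed alike: add the class's median to the barrier at B3LYP/def2-SVP and allow for 2.2 kcal/mol: in eight of ten or more of these steps the sum lay that near the barrier at B3LYP-D3(BJ)/def2-SVP. This step's own sum, 4.5 kcal/mol, misses its barrier at B3LYP-D3(BJ)/def2-SVP by 0.7 kcal/mol: within the allowance; taken as it is, the barrier at B3LYP/def2-SVP misses that at B3LYP-D3(BJ)/def2-SVP by 8.6 kcal/mol; this step is one of the 57 steps counted.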